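`COC(=O)[N:8]=[N+:7]=[N-:1].O=C(C(F)(F)F)[CH:6]=[CH2:3]>>COC(=O)[N:8]1[N:7]=[N:1][C@H:6](C(=O)C(F)(F)F)[CH2:3]1`

`COC(=O)[N:8]=[N+:7]=[N-:1].C[CH:6]=[CH2:3]>>COC(=O)[N:8]1[N:7]=[N:1][C@H:6](C)[CH2:3]1`

The two reactions drawn here belong to one class: read from left to right, each is a 1,3-dipolar cycloaddition of an azide to an alkene.

The single change between the two structures lies on C6: the trifluoroacetyl member carries a trifluoroacetyl group there, a carbonyl carbon bonded to C6 and to a trifluoromethyl group, whereas the methyl member carries a methyl group. The azide is the same molecule in each member, a chain of three nitrogens in which N8 bears the carbonyl carbon of a methyl ester group, N7 carries the formal positive charge and N1 the formal negative charge. In the alkene partner, C3 is a methylene end, double-bonded to C6, and C6 holds one hydrogen beside the varied group. In both members two bonds form, N8-C3 and N1-C6, and the drawing shows none breaking. C3-C6 drops to a single bond. N8-N7 drops to a single bond. The varied group thus stands directly on a reacting atom, one of the two that close the new bonds to the azide: C6 gains its bond to N1. Each product is a five-membered ring of N8, N7, N1, C6 and C3, a triazoline with a double bond between N7 and N1. The methyl ester group stays on N8, C3 is a methylene between N8 and C6, and C6 is a stereocentre bearing the trifluoroacetyl group in one product and the methyl group in the other.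

Both members' barriers are counted from the separated molecules; the energies at both levels rest on the geometries optimised at B3LYP-D3(BJ)/def2-SVP; at 1.0 kcal/mol or less a gap counts as too close to call; electronic energy and the gas phase apply to every barrier here.

At M06-2X/def2-TZVP the calculation gives 18.4 kcal/mol for the trifluoroacetyl member and 23.3 kcal/mol for the methyl member: the trifluoroacetyl member has the lower barrier, by 4.9 kcal/mol.

At ωB97M-V/def2-TZVP one finds a barrier of 16.3 kcal/mol for the trifluoroacetyl member and of 21.1 kcal/mol for the methyl member: the two lie 4.8 kcal/mol apart, and the trifluoroacetyl member has the lower barrier.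

Going from M06-2X/def2-TZVP to ωB97M-V/def2-TZVP, the barrier of the trifluoroacetyl member moves by -2.1 kcal/mol, that of the methyl member by -2.2 kcal/mol; the methyl member's barrier less the trifluoroacetyl member's makes a gap of +4.9 kcal/mol before the change and of +4.8 kcal/mol after, a move of 0.1 kcal/mol.

Among 648 counted pairs that 640 reactions of the class form, the sizes of the moves have these medians: 2.3 kcal/mol for a barrier, 0.2 kcal/mol for a gap; for eight of ten gaps the move is 0.4 kcal/mol or less; where the gap is called at M06-2X/def2-TZVP, in 374 pairs, the order holds at ωB97M-V/def2-TZVP in 353, turns in none and is too close to call in 21; this pair is one of those counted.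

Turning to a further pair of the class, carry the gap over from M06-2X/def2-TZVP to ωB97M-V/def2-TZVP unchanged and allow 0.4 kcal/mol, which covers eight cases of ten; the barriers themselves move at least twice as far: 2.3 kcal/mol in the median against 0.2 kcal/mol; none of these numbers says how accurate either level is.

The gap of this pair moves by 0.1 kcal/mol, which lies within the 0.4 kcal/mol that covers eight cases of ten; the trifluoroacetyl member has the lower barrier at M06-2X/def2-TZVP and at ωB97M-V/def2-TZVP alike: the order holds.

How often such an estimate holds was counted on some computed cases of the class; for further cases it may hold less often.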